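I start where the forecaster started, with the drawing: `C[C:9]1=[C:2](c2ccncc2)[CH2:5][O:8][S@:4](=O)[CH2:6]1>>C[C:9]([C:2](c1ccncc1)=[CH2:5])=[CH2:6].O=[S:4]=[O:8]`. The forecaster thought that this ring should let go of sulfur dioxide. As drawn, from left to right, this step is a retro-hetero-Diels-Alder loss of sulfur dioxide from a sultine to a diene.

Now I read the drawing myself, atom by atom. The ring on the left has six atoms: C9, C2, C5, O8, S4 and C6. C9 carries a methyl group. C2 carries the pyridyl ring. S4 carries an oxygen outside the ring. C9 and C2 share the double bond of the ring. On the right stand a diene with two methylene ends and a molecule of sulfur dioxide. Two bonds must break. C6-S4 breaks. C5-O8 breaks. C6-C9 rises to a double bond. C2-C5 rises to a double bond. C9-C2 drops to a single bond. O8-S4 rises to a double bond. That is my bookkeeping. I commit to it and move on.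

What would someone with only the structures say about the geometry? The forecaster reasoned that C5-O8 starts as the shorter and stiffer bond. It expected C6-S4 to be the softer bond. It expected C6-S4 to be the more stretched of the two at the transition state. The forecaster pictured both bonds strongly stretched there. It reasoned that the diene would still be unfinished at that point. It reasoned that sulfur dioxide would still be unfree. The forecaster concluded that the transition state would be central.

Next comes the height of the climb, still from the structures alone. The forecaster reasoned that this ring is a labile adduct of sulfur dioxide. It expected that lability to ease the barrier. The forecaster reasoned that the methyl group on C9 and the pyridyl ring on C2 should stabilize the emerging diene. It expected both groups to bring the barrier down further. That is the whole of the forecast. I put it aside and open the calculation.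

How high is the climb? Unless the sentence names something else, read every energy as electronic energy at ωB97M-V/def2-TZVP on geometries from B3LYP-D3(BJ)/def2-SVP in the gas phase and every barrier as measured from the minimum at the reactant end of the path. This step's numbers are for its exo transition state, which lies above the endo one. The calculation gives a 24.8 kcal/mol barrier above the minimum at the reactant end of the path, in electronic energy at ωB97M-V/def2-TZVP//B3LYP-D3(BJ)/def2-SVP in the gas phase. The blind forecast of 20.0 kcal/mol for the barrier in electronic energy above the minimum at the reactant end of the path at ωB97M-V/def2-TZVP//B3LYP-D3(BJ)/def2-SVP in the gas phase lies 4.8 kcal/mol under the calculated value. I write that down and go on to the far end of the path. Next comes a reaction energy that comes to 4.0 kcal/mol between the minima at the two ends of the path, in electronic energy at ωB97M-V/def2-TZVP//B3LYP-D3(BJ)/def2-SVP in the gas phase.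

Now the breaking bonds, one at a time. I begin with the carbon-sulfur bond. I read C6-S4 measuring 1.90 Å at the reactant end of the path and C6-S4 measuring 2.33 Å at the transition state. The forecast of 2.45 Å for C6-S4 is 0.12 Å longer than the calculated value and counts as a hit. The carbon-oxygen bond gets the same treatment. Here I read C5-O8 measuring 1.44 Å at the reactant end of the path and C5-O8 measuring 1.96 Å at the transition state. The forecast of 2.05 Å for C5-O8 is 0.09 Å longer than the calculated value and counts as a hit. Still, C5-O8 has lengthened more than C6-S4, so the guess that C6-S4 would be the more stretched bond does not hold.

Lengths are one measure. I want a second one, so I go to bond orders and charges. The charges are IAO charges and the bond orders are of Wiberg's kind, in the IAO basis, at B3LYP-D3(BJ)/def2-SVP. The bond order of C6-S4 at the transition state, 0.40, and that of C5-O8, 0.40, are about the same. What about the carbon frame that becomes the diene? I read C6-C9 with a bond order of 1.40 at the transition state, C2-C5 with a bond order of 1.39 and C9-C2 with a bond order of 1.35. Beside them I set O8-S4 with a bond order of 1.11.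

The atoms of the departing molecule come next. O8 carries a charge of -0.56 e on O8 at the reactant end of the path, then a charge of -0.67 e on O8 at the transition state. S4 carries a charge of 1.24 e on S4 at the reactant end of the path, then a charge of 1.25 e on S4 at the transition state. I note both pairs and turn to the last question.

How far along the path does the saddle point stand? C6-S4 stands at 53% of its change in bond order. C5-O8 stands at 57% of its change in bond order. The two breaking bonds have made 55% of their change in bond order on average. The calculation also reports a synchronicity of 0.97 at the transition state. The path runs in one stage. The blind forecast that the transition state would be central holds: the saddle point is central.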